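What can be vouched for before any number is the drawing itself: `N#CC[C:9]#[N+:2][S-:3].C[C:7](C)=[CH:4]c1ncco1>>C[C:7]1(C)[C:9](CC#N)=[N:2][S:3][C@@H:4]1c1ncco1`. On the left, the chain ends in C9, which carries a methylene group, and that methylene carries a cyano group. C9 is triple-bonded to N2, N2 bears the formal positive charge, and S3, bonded to N2, bears the formal negative charge. The partner beyond the plus sign has one carbon-carbon double bond, C7-C4. C7 carries two methyl groups. C4 carries one hydrogen and an oxazole ring, attached through the ring carbon that lies between the ring's nitrogen and its oxygen. The two ends of that double bond therefore differ in what they carry.

What must change can also be read off. C9-C7 forms and S3-C4 forms, so two bonds form. C7-C4 drops to a single bond. C9-N2, triple on the left of the arrow, stands as a double bond on the right. The molecule on the right holds a new five-membered ring, with sulfur and nitrogen next to each other in it. The cyano group and the oxazole ring are drawn the same on both sides.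

The step drawn here, read from left to right, is a 1,3-dipolar cycloaddition of a nitrile sulfide to an alkene.

A name for the step settles nothing about its path, so what has to be known? Where on the path does the transition state lie? How high is it? Do C9-C7 and S3-C4 change together or one after the other? Each of these needs a number, and each number needs its convention.

What follows is electronic energy at B3LYP-D3(BJ)/def2-SVP in the gas phase wherever nothing else is named, with each barrier counted from the complex of the two partners. Likewise, the bond orders are of Wiberg's kind, in the IAO basis.

Take the position of the transition state. The transition state comes at 26% of the stretch of the path in which the bonds change. Judged by how far the bond changes have come, the transition state is early.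

A position gives no height, so how high is the climb? It comes out as a barrier of 16.9 kcal/mol in electronic energy above the complex of the two partners at B3LYP-D3(BJ)/def2-SVP in the gas phase. Beside it stands a barrier of 20.3 kcal/mol in electronic energy above the complex of the two partners at ωB97M-V/def2-TZVP//B3LYP-D3(BJ)/def2-SVP in the gas phase.

Now the atoms themselves: how far apart do C9 and C7 stand, and S3 and C4? 25% into the stretch of the path in which the bonds change, the electronic energy at B3LYP-D3(BJ)/def2-SVP in the gas phase stands at 16.9 kcal/mol above the complex of the two partners; C9-C7 is 2.24 Å long (bond order 0.28), S3-C4 is 2.89 Å long (0.19).

Further along the path, what do the same two pairs of atoms look like? 74% into that stretch the energy stands at -7.2 kcal/mol; C9-C7 is 1.58 Å long (bond order 0.91), S3-C4 is 2.46 Å long (0.65).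

The point at 74% of that stretch is not the path's end: its energy stands 22.9 kcal/mol above the minimum at the product end of the path. The step carries a reaction energy in electronic energy between the minima at the two ends of the path at B3LYP-D3(BJ)/def2-SVP in the gas phase that comes to -30.1 kcal/mol.

How many stages does the path have? The path runs in one stage.

That leaves the two new bonds: where along the path does each reach the midpoint of its change? C9-C7 is half changed at 36% of the stretch of the path in which the bonds change, and S3-C4 is half changed at 50% of that stretch. This step's reaction energy is better taken from ωB97M-V/def2-TZVP, which on the same geometries gives -42.6 kcal/mol.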